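Which groups sit on or next to the reacting atoms in `C=[C:8]=[N:2][CH:5](NC)[CH2:4]N>>C=[C:8](/[N:2]=[CH:5]/NC)[CH2:4]N`? C8 is the middle carbon of a cumulated chain: it has double bonds to a terminal methylene group on one side and to N2 on the other. N2 has one further bond, a single bond to C5. C5 is a saturated carbon bearing one hydrogen, a methylamino group and C4. C4 is a methylene carbon bearing a primary amino group. The reactant `C=C=NC(CN)NC` is therefore a ketenimine, and no atom carries a formal charge as drawn.

What is called its class here: steps of two public data sets, computed anew, whose bonds form, break and change in order between the same elements and in the same pattern as this one's.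

Which bonds change? The bond C4-C5 breaks and the new bond C4-C8 forms, so the carbon of the aminomethyl group changes its partner. One bond is lost and one is made. Both remaining changes lie at N2: C5-N2 rises to a double bond, and C8-N2 drops to a single bond. Four atoms take part, C4, C5, N2 and C8. At the saddle point these reacting atoms form a ring of four atoms.

What is new in the product `C=[C:8]([CH2:4]N)/[N:2]=[CH:5]/NC`? C8 now bears the aminomethyl group, and its link to N2 is a single bond. C5 now bears its hydrogen, its methylamino group and a double bond to N2, which makes an amidine unit.

Which parts of the molecule stay as drawn? The terminal methylene group keeps its double bond to C8. The primary amino group stays on C4, and the methylamino group stays on C5.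

Gas phase, electronic energies, barriers from the minimum at the reactant end of the path; the geometries come from B3LYP-D3(BJ)/def2-SVP.

At M06-2X/def2-TZVP this step's barrier is 77.4 kcal/mol, at ωB97M-V/def2-TZVP 76.7 kcal/mol: a move by -0.7 kcal/mol.

For that change the class's median is +0.7 kcal/mol over 135 steps computed alike; eight of ten lie between -1.7 kcal/mol and +2.5 kcal/mol; this step lies inside that span.

Add the class's median to a barrier at M06-2X/def2-TZVP: in eight of ten or more of these steps the sum lay within 2.4 kcal/mol of the barrier at ωB97M-V/def2-TZVP; on a next step of the class allow for as much.

This step's own sum, 78.1 kcal/mol, misses its barrier at ωB97M-V/def2-TZVP by 1.4 kcal/mol: within the allowance; without the median added the miss is 0.7 kcal/mol; this step is itself among the 135 steps counted.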